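Two new bonds have to be made between `CC(=O)[N-:6][N+:5](C)=[CH2:9]` and `Fc1cc(F)cc([C:8]#[CH:3])c1`, one to C9 and one to N6. In the first molecule, C9 is the methylene carbon and N6 is the nitrogen that carries the acetyl group. N5, with its methyl group, stands between them. In the second molecule, the two carbons of the triple bond are open to attack: C8 bears the difluorophenyl ring, and C3 bears a hydrogen. As drawn, no bond breaks. C9-N5 drops to a single bond, and C8-C3 goes from triple to double.

The fork lies in which carbon goes to which end. On the substituted carbon at carbon path, C9-C8 and N6-C3 form, as in `CC(=O)[N-:6][N+:5](C)=[CH2:9].Fc1cc(F)cc([C:8]#[CH:3])c1>>CC(=O)[N:6]1[N:5](C)[CH2:9][C:8](c2cc(F)cc(F)c2)=[CH:3]1`. On the substituted carbon at nitrogen path, C9-C3 and N6-C8 form, as in `CC(=O)[N-:6][N+:5](C)=[CH2:9].Fc1cc(F)cc([C:8]#[CH:3])c1>>CC(=O)[N:6]1[N:5](C)[CH2:9][CH:3]=[C:8]1c1cc(F)cc(F)c1`.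

Each product holds a five-membered ring: `CC(=O)N1C=C(c2cc(F)cc(F)c2)CN1C` on one path and `CC(=O)N1C(c2cc(F)cc(F)c2)=CCN1C` on the other. In both rings the remaining double bond joins the same two carbons. The ring carbon with the difluorophenyl group has the methylene carbon as its neighbour in the former and the acetylated nitrogen in the latter.

Two questions are open. How far has each new bond come at the transition state? And how high is the barrier on each path?

Take the bonds, and with them a definition: bond orders are Wiberg bond orders in the IAO basis, at B3LYP-D3(BJ)/def2-SVP. On the substituted carbon at carbon path, C8 pairs with C9 and C3 pairs with N6. Here C9-C8 has made 22% of its change in bond order at the transition state of the substituted carbon at carbon path, and N6-C3 has made 27% of its change in bond order.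

How do the bonds stand on the other path, where C3 pairs with C9 and C8 pairs with N6? The calculation has this: C9-C3 has made 37% of its change in bond order at the transition state of the substituted carbon at nitrogen path, and N6-C8 has made 12% of its change in bond order. Set side by side on that path, at the transition state of the substituted carbon at nitrogen path, C9-C3 is further along than N6-C8.

Now the heights, both counted from the same two starting molecules. For all energies, here the level is ωB97M-V/def2-TZVP//B3LYP-D3(BJ)/def2-SVP in the gas phase, energies are told in electronic energy and a barrier is measured from the separated molecules, save where something else is named. For the two barriers, going from the substituted carbon at nitrogen path to the substituted carbon at carbon path raises the barrier in electronic energy above the separated molecules at ωB97M-V/def2-TZVP//B3LYP-D3(BJ)/def2-SVP in the gas phase by 2.9 kcal/mol, from 9.2 kcal/mol to 12.1 kcal/mol. Between the two ways of pairing the atoms, the substituted carbon at nitrogen path is favoured over the substituted carbon at carbon path, of the paths computed.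

What sets the two transition states apart? Overall progress comes next: the mean share of their change in bond order that the two forming bonds have made at the transition state of the substituted carbon at nitrogen path, 25%, and that at the transition state of the substituted carbon at carbon path, 25%, are about the same. And the balance between the two new bonds on each path? Here the synchronicity at the transition state of the substituted carbon at carbon path, 0.90, is larger than that at the transition state of the substituted carbon at nitrogen path, 0.50. Where do the transition states stand along their paths? In the calculation, the transition state is early in both paths.

The two rings at the end of the paths are isomers, and they can be compared directly. For these products, the reaction energy in electronic energy between the separate, relaxed molecules of the two sides at ωB97M-V/def2-TZVP//B3LYP-D3(BJ)/def2-SVP in the gas phase on the substituted carbon at nitrogen path, -62.7 kcal/mol, is higher than that on the substituted carbon at carbon path, -64.9 kcal/mol.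

One question remains: how do the two barriers stand at the level of the geometries themselves? There, the barrier in electronic energy above the separated molecules at B3LYP-D3(BJ)/def2-SVP in the gas phase on the substituted carbon at nitrogen path, 3.3 kcal/mol, is lower than that on the substituted carbon at carbon path, 7.1 kcal/mol.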